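What could the forecaster see, and what not? It saw the two structures, the bonds that change, and the question. It saw no number from the calculation. I start in the same place.

The reactant is `C/[N:3]=[C:1](N)/[C:6](O)=[CH:2]/C`. I walk the chain. N3 is double-bonded to C1. C1 carries an amino group and is single-bonded to C6. C6 carries a hydroxy group and is double-bonded to C2. N3 and C2 each carry a methyl group. The product is `C[N:3]1[C:1](N)=[C:6](O)[CH:2]1C`. The two chain ends are now joined, so a ring of four atoms has closed. C2-N3 forms. C6-C2 drops to a single bond. C1-C6 rises to a double bond. C1-N3 drops to a single bond. I commit to that list and move on.

Now the forecast. The forecaster reasoned that the chain ends would have to twist out of conjugation to reach each other. It reasoned that the amino and hydroxy groups would stabilise the open chain and make it resist distortion. The small ring was expected to be costly, so the closure should run uphill. On that reasoning the forecaster expected a barrier like that of an unassisted closure of a diene to a four-membered ring. The forecaster argued that the ring would have to be substantially made before the new bond pays anything back, so the transition state should be late. The forming contact was expected to be shorter than a mere touching distance, and it was expected to be longer than a finished single bond.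

Next, the calculation. Geometry comes before energy. At the saddle point the calculation gives C2-N3 measuring 2.01 Å at the transition state. The closed ring shows C2-N3 measuring 1.51 Å at the product end of the path. How far along is the bonding? One convention is needed: bond orders are Wiberg bond orders in the IAO basis and charges are IAO charges, at B3LYP-D3(BJ)/def2-SVP. The calculation gives a bond order of 0.56 for C2-N3 at the transition state, and C2-N3 has covered 57% of the way to its product bond order. Around the rest of the ring I find a bond order of 1.24 for C6-C2, a bond order of 1.39 for C1-C6 and a bond order of 1.30 for C1-N3. As for the course of events, along the path the bonds change in one stage. The charges at the two ends come next. The calculation puts -0.20 e on C2 at the reactant end of the path and -0.38 e on N3. At the saddle point it puts -0.01 e on C2 at the transition state and -0.31 e on N3.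

Now I need energies, and again a convention: barriers are counted from the minimum at the reactant end of the path; unless something else is named they are given in electronic energy, in the gas phase, at ωB97M-V/def2-TZVP//B3LYP-D3(BJ)/def2-SVP. The calculation gives a 52.7 kcal/mol barrier in electronic energy above the minimum at the reactant end of the path at ωB97M-V/def2-TZVP//B3LYP-D3(BJ)/def2-SVP in the gas phase. For the whole step it gives a reaction energy of 25.0 kcal/mol in electronic energy between the minima at the two ends of the path at ωB97M-V/def2-TZVP//B3LYP-D3(BJ)/def2-SVP in the gas phase.

The verdicts, item by item. On the distance: the blind forecast of 2.10 Å for C2-N3 at the transition state came out 0.09 Å too long, which counts as a hit. On the place of the saddle point along the path: the blind forecast that the transition state would be late does not hold: the transition state is central. On the height: the blind forecast of 40.0 kcal/mol for the barrier in electronic energy above the minimum at the reactant end of the path at ωB97M-V/def2-TZVP//B3LYP-D3(BJ)/def2-SVP in the gas phase came out 12.7 kcal/mol too low.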